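`CC(=O)c1ccc([C@@H:4]2[CH:7]=[CH:2][CH2:1][S@@:9](=O)[O:8]2)cc1`

Start with the ring of atoms in which the bonds change: at the transition state of this step the reacting atoms C1, C2, C7, C4, O8 and S9 form a ring of six, and its shape is endo. Read the step with me: `CC(=O)c1ccc([C@@H:4]2[CH:7]=[CH:2][CH2:1][S@@:9](=O)[O:8]2)cc1>>CC(=O)c1ccc(/[CH:4]=[CH:7]\[CH:2]=[CH2:1])cc1.O=[S:9]=[O:8]`.

What do you see on the left? You see a six-membered ring that holds one sulfur, one oxygen and four carbons. Walk round it. C4 carries the aryl ring and is bonded to O8. O8 is bonded to S9, and S9 also carries an unlabelled oxygen, drawn with a double bond. S9 is bonded to C1, a methylene carbon. C1 is bonded to C2, C2 and C7 share the ring's double bond, and C7 is bonded to C4. Where is the acetyl group? It stands para to C4 on the aryl ring, and none of its atoms carries a label.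

On the right you find two molecules, a diene and sulfur dioxide. How do you get there? Push the arrows round the ring. C1-S9 breaks, and C1-C2 rises to a double bond. C2-C7 drops to a single bond, and C7-C4 rises to a double bond. C4-O8 breaks, and O8-S9 rises to a double bond. Count the electron pairs: three of them move, and all three stay inside the ring. S9 departs with its two oxygens as sulfur dioxide, while C1, C2, C7 and C4 remain as a chain of four carbons. What happens to the stereochemistry? C4 and S9 are stereocentres in the reactant as drawn, and neither remains one in the products. The new C7-C4 double bond is drawn cis, with the aryl ring on C4 and C2 on C7 on the same side.

No structure was relaxed in a solvent: each number there rests on single points at the gas-phase geometries and is set against the gas phase; energies are electronic, at B3LYP-D3(BJ)/def2-SVP, the barrier counted from the minimum at the reactant end of the path; 0.5 kcal/mol or less counts as about the same. Across this endo saddle point the calculation finds a barrier of 20.2 kcal/mol in the gas phase. The conductor-like model raises the barrier by 0.3 kcal/mol in acetonitrile and raises it by 0.2 kcal/mol in toluene: both count as about the same as in the gas phase. SMD raises the barrier by 0.5 kcal/mol in acetonitrile and raises it by 0.2 kcal/mol in toluene: both count as about the same as in the gas phase. Which of the two continuum models is used, the conductor-like one or SMD, moves the barrier by no more than 0.5 kcal/mol for either solvent. The charges are IAO charges. The labelled atoms are, as drawn, the four ring carbons C1, C2, C7 and C4 with the ring oxygen O8 and the sulfur S9, and at them C1-S9 and C4-O8 break, C1-C2, C7-C4 and O8-S9 each rise to a double bond, and C2-C7 drops to a single bond. At the transition state the labelled atoms bear about as much charge, signs aside, as at the reactant end of the path. In every 100 steps computed alike whose labelled atoms bear about as much charge, signs aside, at the transition state, acetonitrile in the conductor-like model lowers the barrier in 46, raises it in 18 and leaves it about the same in 36: this step belongs to the 36 with about the same barrier; in SMD acetonitrile leaves this step's barrier about the same.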